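Notes to self on a cyano shift. The forecaster saw only the drawn structures, the list of changing bonds, the method and the medium; no length, bond order or energy was in view. The reactant is `C/[N:3]=[C:7](\C)C[O:1][C:9]#N` and the product is `C[N:3]([C:9]#N)[C@:7]1(C)C[O:1]1`.

Reading the drawings myself. In the reactant, O1 carries the cyano carbon C9 and sits one methylene group away from C7, which is double-bonded to N3. In the product, C9 sits on N3, and O1, C7 and the methylene carbon make a three-membered ring. So N3-C9 forms, C7-O1 forms and O1-C9 breaks. C7-N3 drops to a single bond. The reacting atoms N3, C7, O1 and C9 make a ring of four atoms at the saddle point.

Now the forecast. The forecaster pictured the lone pair on N3 attacking C9 while O1 lets go of C9 and closes onto C7, all in one event. It reasoned that building a small ring during the migration should cost energy, and that the cyanate carbon should be only a middling electrophile with nothing around to steady separated charge. The forecaster argued on the other side that the new bond from C9 to nitrogen should be stronger than the old one to oxygen. It thought that the methyl group on N3 would make that nitrogen a better nucleophile, and that the methyl group on C7 would help the developing tetrahedral centre. The forecaster concluded from this balance that the barrier would be appreciable but reachable. For the geometry, it pictured C9 sitting roughly equally between O1 and N3, with both of those bonds expected to be stretched well beyond normal bonding distance. The forecaster inferred from this that the transition state would be central.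

The energies are electronic energies at B3LYP-D3/TZVP in the gas phase, each side as the set optimised it: the energies and the saddle point come from the RGD1 data set, which assigned the saddle point to this reaction with a trained classifier and reports no path followed from it at a DFT level. Ours are the bond orders (Wiberg, IAO basis) and the IAO charges, at B3LYP-D3(BJ)/def2-SVP on the set's geometries.

What does the saddle point look like? The calculation gives N3-C9 at 1.39 Å and C7-O1 at 2.18 Å and O1-C9 at 2.28 Å at the transition state. The bond orders say how much bonding sits behind those distances: the calculation gives an N3-C9 bond order of 1.04 and an O1-C9 bond order of 0.15. For the ring closure it gives a C7-O1 bond order of 0.24, and for the former double bond a C7-N3 bond order of 1.44. As shares of each bond's change: N3-C9 stands at 88% of its change in bond order, and O1-C9 stands at 87% of its change in bond order. For the epoxide bond, C7-O1 stands at 23% of its change in bond order. On the two bonds at C9: N3-C9 and O1-C9 are about equally far along at the transition state. On the ring closure against the cyano shift: at the transition state, C7-O1 is less advanced than N3-C9. Averaged over the set, the three forming and breaking bonds have made 66% of their change in bond order on average at the transition state. The charges are worth keeping too: the calculation gives O1 with a charge of -0.63 e and C7 with a charge of 0.27 e.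

How high is it? The calculation gives a barrier above the reactant that comes to 46.2 kcal/mol. Between the two sides it gives a reaction energy of 5.6 kcal/mol. For the way back that leaves a 40.6 kcal/mol reverse barrier above the product.

Verdicts, item by item. On the new bond to nitrogen: the blind forecast of 1.95 Å for N3-C9 at the transition state was 0.56 Å too long. On the bond to oxygen: the forecast of 1.85 Å for O1-C9 was 0.43 Å too short. On the position of the saddle point: the blind forecast that the transition state would be central does not hold: this is a late transition state. On the height: the blind forecast of 33.0 kcal/mol for the barrier was 13.2 kcal/mol too low.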